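Start with what the drawing shows around the reacting atoms: `CC[C@]1(C(=O)OC)C[C@H:6]2[CH:1]=[CH:5][C@@H:4]1[C:7](=O)[O:2]2>>O=[C:7]=[O:2].CC[C@]1(C(=O)OC)C[CH:6]=[CH:1][CH:5]=[CH:4]1`. C4 carries one hydrogen and stands next to a quaternary ring carbon, and that carbon bears an ethyl group and a methyl ester. C6 also carries one hydrogen, and its neighbour on the matching side is a methylene. C5 and C1 each carry one hydrogen and no substituent. C7 is the carbonyl carbon of a lactone, and O2 is the ring oxygen of that lactone, joined to C6. The drawing is therefore lopsided: the ethyl group and the ester stand on the C4 side of the molecule, and the C6 side has the methylene.

The reactant, `CC[C@]1(C(=O)OC)C[C@H:6]2[CH:1]=[CH:5][C@@H:4]1[C:7](=O)[O:2]2`, is a bicycle. Its carbon ring has six members, and a two-atom lactone bridge spans that ring. C4 and C6 are the bridgehead carbons. Three links run between them: the alkene C5 and C1, the lactone unit C7 and O2, and the pair made up of the quaternary carbon and the methylene.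

The step drawn here, read from left to right, is a retro-Diels-Alder loss of carbon dioxide from the bicyclic adduct of a 2-pyrone and an alkene.

Two bonds break, and they are of different kinds: C4-C7 joins carbon to carbon, and C6-O2 joins carbon to oxygen. C7, O2 and the carbonyl oxygen leave as carbon dioxide, `O=[C:7]=[O:2]`, and in that molecule O2-C7 rises to a double bond. The six carbons of the ring stay in place and make up the cyclohexadiene `CC[C@@]1(C(=O)OC)[CH:4]=[CH:5][CH:1]=[CH:6]C1`. In that ring C4-C5 rises to a double bond and C1-C6 rises to a double bond, while C5-C1 drops to a single bond. The diene of the product runs along C4, C5, C1 and C6, four carbons in a row. The quaternary carbon keeps its ethyl group and its methyl ester and stands next to C4, one end of the diene. The methylene stands next to C6, the other end. The ester group takes no part in the bonds that change as drawn. The path from the saddle point runs down to the bicycle on one side and to the diene and carbon dioxide on the other. What share of their change have C4-C7 and C6-O2 made at the saddle point?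

A bond's progress is the share made of its change in Wiberg bond order from end to end of the path; the energies, electronic, in the gas phase, at B3LYP-D3(BJ)/def2-SVP, count from the minimum at the reactant end of the path. 31.2 kcal/mol up to the saddle point, -6.3 kcal/mol from end to end of the path. The saddle point has C4-C7 at 1.78 Å (bond order 0.60) and C6-O2 at 2.23 Å (bond order 0.25). There the two breaking bonds have come 54% of their way on the mean; in its class, 246 steps computed alike, the median is 54% and eight of ten lie between 53% and 55%: this step lies at that median. These steps split at their median reaction energy, -9.5 kcal/mol: the more downhill half has its saddle points at a median of 54%, the other half at 54%: within a point of each other: in this class the two halves do not part; this step is of the less downhill half. Its class beside two others computed alike, in the order of their median reaction energies; each gives that median and the median of how far the bonds have come at the saddle points: 223 steps of the kind a Curtius rearrangement: -47.6 kcal/mol, 34%; this step's own class, 246 steps: -9.5 kcal/mol, 54%; 171 steps of the kind a 1,3-shift of a silyl group from carbon to oxygen: -7.8 kcal/mol, 54%. In 0 of every 100 steps of this step's class the bond that stands in C4-C7's place is further along at the saddle point than the one in C6-O2's, in 100 the other way round; in 0 the two are level or no call can be made; in this step C6-O2 is the further along. Eight of ten or more of the steps of this step's class keep within one point of its median; allow for as much on a next step of the class. At ωB97M-V/def2-TZVP the median reaction energy for this step's class would be about -6 kcal/mol in place of -9.5 kcal/mol. At ωB97M-V/def2-TZVP the median reaction energy for the Curtius rearrangement would be about -56 kcal/mol in place of -47.6 kcal/mol. At ωB97M-V/def2-TZVP the median reaction energy for the 1,3-shift of a silyl group from carbon to oxygen would be about -10 kcal/mol in place of -7.8 kcal/mol.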